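In `O=[C:8]1[O:1][CH2:4][C@H:5]1OC(F)(F)F>>O=[C:8]=[O:1].FC(F)(F)O[CH:5]=[CH2:4]`, two bonds have to break, C5-C8 and C4-O1. As drawn, from left to right, this step is a loss of carbon dioxide from a beta-lactone ([2+2] cycloreversion to an alkene). What has to be made? C5-C4 rises to a double bond and O1-C8 rises to a double bond, and between atoms that start apart no bond forms.

What do you start from? Walk round the ring of `O=[C:8]1[O:1][CH2:4][C@H:5]1OC(F)(F)F` and you meet four atoms: O1, C4, C5 and C8. O1 is the ring oxygen, bonded to C8 and to C4. C8 is the carbonyl carbon: it bears a doubly bonded oxygen outside the ring, carries no hydrogen, and is bonded to O1 and C5. C4 is a methylene group with two hydrogens, bonded to O1 and C5. C5 stands between C4 and C8. And what does C5 bear? One hydrogen and a trifluoromethoxy group, joined through its oxygen, and C5 is drawn as a stereocentre.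

Now look at where the two breaking bonds sit. C5-C8 and C4-O1 share no atom: they are opposite edges of the ring. The other two edges, C5-C4 and O1-C8, are the ones that stay.

What comes out? Cut those two opposite edges and you have two molecules. One holds C8, O1 and the carbonyl oxygen: C8 now carries two double bonds, one to each oxygen, and that is carbon dioxide, `O=C=O`. The other holds C4 and C5, now joined by a double bond, and that is the alkene `[CH2:4]=[CH:5]OC(F)(F)F`. In this alkene C5 still bears its hydrogen and the trifluoromethoxy group, and C4 is the methylene end with its two hydrogens. C5 is no stereocentre any more. The trifluoromethoxy group stands outside the list of changing bonds: as drawn, its oxygen and its three fluorines have the same neighbours on both sides of the arrow. Count the atoms and you find every atom of the reactant again in one of the two products: one molecule goes in, two molecules come out.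

Counted from the minimum at the reactant end of the path, the energies are electronic, at B3LYP-D3(BJ)/def2-SVP in the gas phase; how far a bond has come is measured by the share made of its change in Wiberg bond order from end to end of the path. 42.6 kcal/mol up to the saddle point, -20.7 kcal/mol from end to end of the path. At the saddle point C5-C8 measures 1.86 Å (bond order 0.47) and C4-O1 measures 2.04 Å (bond order 0.29). The 142 steps of its class, computed alike, have a median of 59% for how far the two breaking bonds have come at the saddle point, and eight of ten lie between 57% and 60%; here it is 58% on the mean: this step lies at the lower edge of that span. Halved at the median of their reaction energies, -14.7 kcal/mol, these steps show a median of 59% at the saddle points of the more downhill half and of 59% in the other half: in this class the two halves do not part clearly; this step is of the more downhill half. Three classes computed alike, in the order of their median reaction energies, each with that median and with the median of how far the bonds have come at its saddle points: a 1,3-dipolar cycloaddition of an azomethine imine to an alkyne, 57 steps: -58.7 kcal/mol, 24%; this step's class, 142 steps: -14.7 kcal/mol, 59%; a loss of carbon dioxide from a 1,3,4-oxathiazol-2-one to a nitrile sulfide, 44 steps: +8.6 kcal/mol, 62%. Over the steps of this step's class the bond in C5-C8's place is the further along at the saddle point in 0 of every 100, the one in C4-O1's place in 98; in 2 the two are level or no call can be made; in this step C4-O1 is the further along.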